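Which groups stand on the reacting atoms? In `C[C:6]#[N+:9][S-:5]`, C6 carries a methyl group and is triple-bonded to the positively charged N9, and N9 carries S5 with its negative formal charge. In `CO[CH:4]=[CH2:7]`, C4 carries a methoxy group and C7 is a methylene end.

What must change? C6-C4 and S5-C7 are the new bonds. C4-C7 drops to a single bond, and C6-N9 ends as a double bond. The product `CO[C@@H]1CSN=C1C` is a five-membered ring holding sulfur and nitrogen, with the methoxy group on the ring carbon next to the carbon of the carbon-nitrogen double bond.

How high should the climb be? The forecaster pictured a reactive dipole with a very polarizable sulfur end meeting an electron-rich alkene. It expected C7 to be the nucleophilic end and C4 the electrophilic end. It reasoned that the best match would join C7 to C6 and sulfur to C4. Since the path at hand would pair the opposite ends, it expected a barrier above that of the same dipole with an unsubstituted alkene.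

How much energy should the step release? The forecaster reasoned that two new sigma bonds would outweigh one carbon-carbon pi bond and the weak nitrogen-sulfur multiple bonding, but misplaced the dipole's loss: as drawn, N9-S5 stays single and C6-N9 gives up a pi bond. It judged the dipole a high-energy species and concluded that the reaction should be exothermic.

Now the barrier itself. Unless something else is named, an energy here is an electronic energy at ωB97M-V/def2-TZVP on geometries from B3LYP-D3(BJ)/def2-SVP in the gas phase, and a barrier is counted from the separated molecules. The calculation arrives at a barrier in electronic energy above the separated molecules at ωB97M-V/def2-TZVP//B3LYP-D3(BJ)/def2-SVP in the gas phase that comes to 13.7 kcal/mol. The blind forecast of 14.0 kcal/mol for the barrier in electronic energy above the separated molecules at ωB97M-V/def2-TZVP//B3LYP-D3(BJ)/def2-SVP in the gas phase was 0.3 kcal/mol too high, which counts as a hit.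

What lies between the two sides of the reaction? The answer is a -45.4 kcal/mol reaction energy in electronic energy between the separate, relaxed molecules of the two sides at ωB97M-V/def2-TZVP//B3LYP-D3(BJ)/def2-SVP in the gas phase. The blind forecast of -50.0 kcal/mol for the reaction energy in electronic energy between the separate, relaxed molecules of the two sides at ωB97M-V/def2-TZVP//B3LYP-D3(BJ)/def2-SVP in the gas phase was 4.6 kcal/mol too low.

What happens to the barrier when the energy method changes on the same structures? With the saddle point and the minima on both sides kept as optimised at B3LYP-D3(BJ)/def2-SVP, the barrier in electronic energy above the separated molecules in the gas phase comes to 8.7 kcal/mol at B3LYP-D3(BJ)/def2-SVP, 10.0 kcal/mol at PBE0-D3(BJ)/def2-TZVP, 14.5 kcal/mol at ωB97X-D/6-311+G(d,p) and 13.7 kcal/mol at ωB97M-V/def2-TZVP. Taking the shifts in turn, going from B3LYP-D3(BJ)/def2-SVP to PBE0-D3(BJ)/def2-TZVP//B3LYP-D3(BJ)/def2-SVP, in electronic energy in the gas phase, raises the barrier, counted from the separated molecules, by 1.3 kcal/mol. Next, going from B3LYP-D3(BJ)/def2-SVP to ωB97X-D/6-311+G(d,p)//B3LYP-D3(BJ)/def2-SVP, in electronic energy in the gas phase, raises the barrier, counted from the separated molecules, by 5.8 kcal/mol.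

What happens once a surrounding medium enters? Going from the gas phase to a conductor-like polarizable continuum model of acetonitrile at B3LYP-D3(BJ)/def2-SVP, in electronic energy, raises the barrier, counted from the separated molecules, by 4.3 kcal/mol. Then going from the gas phase to the SMD (solvation model based on density) continuum model of acetonitrile at B3LYP-D3(BJ)/def2-SVP, in electronic energy, raises the barrier, counted from the separated molecules, by 4.5 kcal/mol. A different solvent comes next: going from the gas phase to a conductor-like polarizable continuum model of toluene at B3LYP-D3(BJ)/def2-SVP, in electronic energy, raises the barrier, counted from the separated molecules, by 2.2 kcal/mol. Its companion model completes the comparison: going from the gas phase to the SMD (solvation model based on density) continuum model of toluene at B3LYP-D3(BJ)/def2-SVP, in electronic energy, raises the barrier, counted from the separated molecules, by 2.9 kcal/mol.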